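Read from the drawing, `[H]/[N:7]=[CH:8]\N.O=[C:5](O)[NH2:1]>>N[CH:8]([NH:7][C:5](=O)O)[NH2:1]` pairs formamidine, whose carbon C8 carries a hydrogen and an amino group beside its double bond to N7, with carbamic acid, whose carbon C5 carries a carbonyl oxygen, a hydroxyl group and the amino nitrogen N1. Sorted by what happens to the bonds, this step stands with steps that start from two molecules, from a public data set, recomputed at one level, in which likewise two carbon-nitrogen bonds form, a carbon-nitrogen bond breaks and a carbon-nitrogen double bond becomes a single bond. The sorting looks at the changing bonds and at which of them share an atom, at nothing beyond in the molecules; the members hold up to 10 non-hydrogen atoms. Neither molecule carries a formal charge as drawn. N7 carries one hydrogen and N1 carries two, and each of these nitrogens has a carbon as its sole non-hydrogen neighbour. The nitrogen N1 changes partner: C5-N1 breaks and C8-N1 forms, a new bond. C5 takes N7 in its place, as N7-C5 forms in the same step, and C8-N7 drops to a single bond. The four reacting atoms C8, N7, C5 and N1 make up a ring at the saddle point, where each of the changing bonds is one side of that ring. The product holds C8 as a carbon with three nitrogens and one hydrogen, N7 as a nitrogen between C8 and C5 with one hydrogen, N1 as an amino group on C8, and C5 with N7 as its one nitrogen. In this class two molecules meet at the saddle point; level, geometries and harmonic frequencies: B3LYP-D3(BJ)/def2-SVP, gas phase; both barriers count from the separated molecules. At absolute zero the vibrations still hold energy, the zero-point energy; its change up to the saddle point corrects the electronic barrier. The electronic barrier of this step, 43.3 kcal/mol, becomes 44.7 kcal/mol with zero-point energy: the correction amounts to +1.4 kcal/mol. The class is counted over 102 steps: their median correction is +1.2 kcal/mol, and four in five of them fall between +0.1 kcal/mol and +1.9 kcal/mol; the step told here lies inside that range. The rule to carry over: electronic barrier plus 1.2 kcal/mol gives the barrier with zero-point energy, within 1.1 kcal/mol for at least four in five counted steps. Here: 43.3 kcal/mol plus 1.2 kcal/mol makes 44.5 kcal/mol, against 44.7 kcal/mol computed: 0.2 kcal/mol apart, inside the margin.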